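The bonds to be made and broken are read from the labels of `COC(OC)[CH2:2][C:7]Cl>>COC(OC)/[CH:2]=[CH:7]\Cl`: H2-C7 forms and H2-C2 breaks. As drawn, from left to right, this step is a 1,2-shift of hydrogen in a singlet carbene.

The reactant, `COC([CH2:2][C:7]Cl)OC`, is an open chain of three carbons, with no ring and no formal charge anywhere in the drawing. At one end of the chain stands the carbene centre, C7. As drawn, C7 is bonded to two atoms, a chlorine and C2, and it bears no hydrogen. Next along the chain comes C2, a methylene carbon. It holds H2, a second hydrogen that carries no label, the bond to C7 and a bond to the third carbon of the chain. That third carbon bears one hydrogen and two methoxy groups, which makes it the carbon of a dimethyl acetal. Its bonds stand on neither list of changes, and the same is true of both methoxy groups and of the bond from C7 to chlorine.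

H2 passes between two atoms that are already bonded to each other: it leaves C2 and arrives at C7. The C2-C7 bond rises to a double bond in the same step. Reactant and product are isomers, each with five carbons, two oxygens and one chlorine.

The product, `COC(/[CH:2]=[CH:7]\Cl)OC`, is an open-chain alkene, and what is new in it is the C2-C7 double bond and the H2-C7 bond. C7 now bears chlorine and the former H2, while C2 bears the unnamed hydrogen and the acetal carbon. As drawn, the chlorine and the acetal carbon stand cis across the double bond.

Electronic energies in the gas phase, barriers from the reactant at its lowest located minimum; both levels on geometries from B3LYP-D3(BJ)/def2-SVP. This step's barrier reads 11.8 kcal/mol at B3LYP-D3(BJ)/def2-SVP and 11.5 kcal/mol at ωB97M-V/def2-TZVP, a move by -0.3 kcal/mol. For that change the class's median is +0.8 kcal/mol over 117 steps computed alike; eight of ten lie between -0.7 kcal/mol and +2.2 kcal/mol; this step lies inside that span. In eight of ten or more of these steps the class's median, added to the barrier at B3LYP-D3(BJ)/def2-SVP, gave the barrier at ωB97M-V/def2-TZVP to within 1.5 kcal/mol: on a next step of the class computed alike allow for that much. For this step the sum is 12.6 kcal/mol and the barrier at ωB97M-V/def2-TZVP 11.5 kcal/mol: 1.1 kcal/mol apart, within the allowance; with nothing added the two barriers lie 0.3 kcal/mol apart; this step is itself among the 117 steps counted.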